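Four atoms make up the ring of `C[C:3]1=[CH:9][NH:5][C:7]1=O`: C3, which carries the methyl group, then C9, N5 and C7, the carbon that carries the oxygen. C3 and C9 share the double bond, and N5 and C9 each carry a hydrogen. The labels stand in place in `C[C:3]1=[CH:9][NH:5][C:7]1=O`.

What can this ring do? There are three paths to consider, and the first is path 2: `C[C:3]1=[CH:9][NH:5][C:7]1=O>>[H]/[N:5]=[CH:9]/[C:3](C)=[C:7]=O`. N5-C7 breaks, C7-C3 rises to a double bond, C3-C9 drops to a single bond, and N5-C9 rises to a double bond. The ring becomes the open chain `[H]/N=C/C(C)=C=O`.

Path 1 cuts the ring into two molecules: `C[C:3]1=[CH:9][NH:5][C:7]1=O>>C[C:3]#[CH:9].O=[C:7]=[NH:5]`. Here C7-C3 and N5-C9 both break, N5-C7 rises to a double bond, and C3-C9 rises to a triple bond. The fragments are `C#CC` and `N=C=O`.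

Path 3 changes the same four bonds as path 2: `C[C:3]1=[CH:9][NH:5][C:7]1=O>>[H]/[N:5]=[CH:9]\[C:3](C)=[C:7]=O`. Its product `[H]/[N:5]=[CH:9]\[C:3](C)=[C:7]=O` differs from `[H]/[N:5]=[CH:9]/[C:3](C)=[C:7]=O` only in the arrangement about the N5-C9 double bond. On all three paths, the reacting atoms at the transition state form a ring of four atoms.

Three questions are open. How high is each transition state above the shared reactant? Does the arrangement about N5-C9 matter to the energy of the two ring openings? And how do the three transition states differ?

Start with the heights. For the energies, unless something else is named, an energy here is an electronic energy at ωB97M-V/def2-TZVP on geometries from B3LYP-D3(BJ)/def2-SVP in the gas phase, and a barrier is counted from the minimum at the reactant end of the path. In rising order of the barrier in electronic energy above the minimum at the reactant end of the path at ωB97M-V/def2-TZVP//B3LYP-D3(BJ)/def2-SVP in the gas phase: path 2, 12.8 kcal/mol; path 3, 28.5 kcal/mol; path 1, 54.0 kcal/mol.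

Now the two paths with the same bond changes. Between these two openings of N5-C7, path 2 is favoured over path 3, of the paths computed. The barrier in electronic energy above the minimum at the reactant end of the path at ωB97M-V/def2-TZVP//B3LYP-D3(BJ)/def2-SVP in the gas phase of path 3 lies 15.7 kcal/mol above that of path 2. Path 1 breaks a different pair of bonds, and the barrier in electronic energy above the minimum at the reactant end of the path at ωB97M-V/def2-TZVP//B3LYP-D3(BJ)/def2-SVP in the gas phase of path 2 lies 41.2 kcal/mol below that of path 1.

What of the products at the far end of each path? In rising order of the reaction energy in electronic energy between the minima at the two ends of the path at ωB97M-V/def2-TZVP//B3LYP-D3(BJ)/def2-SVP in the gas phase: path 2, -6.0 kcal/mol; path 3, -3.6 kcal/mol; path 1, 4.8 kcal/mol.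

Next come the transition states themselves. The charges are IAO charges and the bond orders are of Wiberg's kind, in the IAO basis, at B3LYP-D3(BJ)/def2-SVP. Does the charge on C7, the atom that keeps its oxygen throughout, set them apart? In rising order of the charge on C7 at the transition state: path 3, 0.43 e; path 2, 0.46 e, and path 1, 0.47 e, about the same. What about the nitrogen? The calculation has N5 with a charge of -0.45 e at the transition state of path 2, N5 with a charge of -0.53 e at the transition state of path 3 and N5 with a charge of -0.57 e at the transition state of path 1.

Where along its path does each transition state stand? For the two openings of the ring, the transition state of path 2 is central and the transition state of path 3 is central. For the path that yields two molecules, the transition state of path 1 is late.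

How far have the bonds of that fragmentation come? The two breaking bonds have made 62% of their change in bond order on average at the transition state of path 1. Which of the pair has moved further? At the transition state of path 1, N5-C9 is further along than C7-C3. The same structure shows a synchronicity of 0.76 at the transition state of path 1.

What remains is the set of barriers from the method that supplied the geometries. Path 2 has a 9.6 kcal/mol barrier in electronic energy above the minimum at the reactant end of the path at B3LYP-D3(BJ)/def2-SVP in the gas phase on path 2. Path 3 has a 25.9 kcal/mol barrier in electronic energy above the minimum at the reactant end of the path at B3LYP-D3(BJ)/def2-SVP in the gas phase on path 3. Path 1 has a 52.0 kcal/mol barrier in electronic energy above the minimum at the reactant end of the path at B3LYP-D3(BJ)/def2-SVP in the gas phase on path 1.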